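Notes for later, starting from what sits at the reacting atoms in `[CH2:3]=[S+:6][O-:9].C=CC(=O)[CH:5]=[CH2:7]>>C=CC(=O)[C@@H:5]1[CH2:3][S:6][O:9][CH2:7]1`. C5 bears the carbonyl group, and the carbonyl carbon carries a second vinyl group; C7 is the bare methylene end of the C5-C7 double bond. The step drawn here, read from left to right, is a 1,3-dipolar cycloaddition of a sulfine (a thiocarbonyl oxide) to an alkene. On the left stand two molecules: the sulfine `[CH2:3]=[S+:6][O-:9]`, with a formal plus charge on S6 and a formal minus charge on O9, and the ketone `C=CC(=O)[CH:5]=[CH2:7]`, with a vinyl group on each side of its carbonyl. On the right stands one molecule, `C=CC(=O)[C@H:5]1[CH2:7][O:9][S:6][CH2:3]1`, with a five-membered ring of C3, S6, O9, C7 and C5. Two bonds form: the new C3-C5 bond joins the sulfine's carbon to the carbon bearing the carbonyl group, and the new O9-C7 bond joins the sulfine's oxygen to the methylene end. C3-S6 drops to a single bond, and C5-C7 drops to a single bond. S6 and O9 carry no formal charge in the product, and C5 is drawn there as a stereocentre. For both reaction energies the reactant side's energy is taken off the product side's: a difference between the separate, relaxed molecules of the two sides; everything here is at B3LYP-D3(BJ)/def2-SVP in the gas phase, the geometries and harmonic frequencies too; throughout this class two molecules become one; 298.15 K, every species an ideal gas at 1 atm. This step's reaction energy is -43.7 kcal/mol in electronic energy and -26.3 kcal/mol in free energy: a correction of +17.4 kcal/mol. +13.3 kcal/mol is the entropy term by itself: two freely moving molecules have become one, which trades translation and rotation for vibration; zero-point energy and thermal enthalpy make up the other +4.1 kcal/mol of the correction. Whatever the class, over 22,021 computed steps in which two molecules become one, the largest with 28 non-hydrogen atoms, the corrections centre on a median of +18.1 kcal/mol, with four in five between +16.1 kcal/mol and +19.7 kcal/mol; a step of an unknown class can go by this: add 18.1 kcal/mol to its electronic reaction energy, give or take 2.0 kcal/mol. That margin comes from the classes counted, most of them cycloadditions, and does not hold for every class: many steps that join two molecules add only about 15 kcal/mol. In this one class 512 steps are counted: median correction +18.6 kcal/mol, four fifths of them between +17.7 kcal/mol and +19.7 kcal/mol; the step told here stands under that range. For a further step of the class: add 18.6 kcal/mol to its electronic reaction energy to obtain the one in free energy; margin 1.1 kcal/mol, as far as that range reaches from the median; what the margin covers is the correction's spread, not the error of a reaction energy. The coarser rule, worked on this step, gives -25.6 kcal/mol where the calculation has -26.3 kcal/mol: 0.7 kcal/mol apart, inside the coarser rule's margin of 2.0 kcal/mol. With the class's median instead, -43.7 kcal/mol plus 18.6 kcal/mol makes -25.1 kcal/mol, 1.2 kcal/mol away from the computed -26.3 kcal/mol, outside the class's margin of 1.1 kcal/mol; here the coarser rule comes nearer. Oxidised sulfur needs a larger basis than def2-SVP. This step's electronic reaction energy is better taken from ωB97M-V/def2-TZVP, which on the same geometries gives -34.9 kcal/mol.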